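`CC[C@@:6]1(c2cc(F)cc(F)c2)[CH2:3][C:1](=O)[O:8]1>>CC[C:6](c1cc(F)cc(F)c1)=[CH2:3].O=[C:1]=[O:8]`

`CC[C@:6]1(C2CCC2)[CH2:3][C:1](=O)[O:8]1>>CC[C:6](C1CCC1)=[CH2:3].O=[C:1]=[O:8]`

One class holds both reactions shown: taken from left to right as drawn, either one is a loss of carbon dioxide from a beta-lactone ([2+2] cycloreversion to an alkene).

In both reactions one molecule stands on the left-hand side and two stand on the right-hand side. Each left-hand molecule holds a four-membered lactone ring of three carbons and one oxygen. In ring order its atoms are C1, the carbonyl carbon; C3, a methylene carbon; C6, a ring carbon that bears no hydrogen and carries an ethyl group; and O8, the ring oxygen, bonded to both C6 and C1. The right-hand side of each reaction consists of an alkene, which holds C3 and C6, and carbon dioxide, which holds C1 and O8. The bonds C3-C1 and C6-O8 of the ring are gone on the right-hand side. C3-C6 rises to a double bond, with C3 as the methylene end of the alkene. O8-C1 rises to a double bond, and the carbonyl oxygen on C1 becomes the second oxygen of carbon dioxide. The one group changed from member to member is the second substituent on C6: a 3,5-difluorophenyl group in the 3,5-difluorophenyl member and a cyclobutyl group in the cyclobutyl member. In each member this group sits directly on C6, an atom whose bonds change, on both sides of the reaction: on a ring carbon of the lactone on the left-hand side and on an alkene carbon on the right-hand side.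

The four numbers rest on the structures optimised at B3LYP-D3(BJ)/def2-SVP; right-hand side less left-hand side, taken between the separate, relaxed molecules of the two sides: that is either member's reaction energy; reaction energies are ranked with their signs, the more negative being the lower, and not ranked at 1.0 kcal/mol or less apart; the reaction energies compared are electronic ones, for the gas phase.

Taken at B3LYP-D3(BJ)/def2-SVP, the reaction energy is -7.7 kcal/mol in the 3,5-difluorophenyl member's case and -4.2 kcal/mol in the cyclobutyl member's; the 3,5-difluorophenyl member's reaction energy is the lower of the two, by 3.5 kcal/mol.

The 3,5-difluorophenyl member's reaction energy at B3LYP-D3(BJ)/def2-TZVP amounts to -13.8 kcal/mol, the cyclobutyl member's to -10.4 kcal/mol; the two differ by 3.4 kcal/mol, with the 3,5-difluorophenyl member the lower.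

The difference, the cyclobutyl member's reaction energy less the 3,5-difluorophenyl member's, is itself a reaction energy: that of a formal exchange, the cyclobutyl member's reaction run forwards and the 3,5-difluorophenyl member's run backwards.

On going from B3LYP-D3(BJ)/def2-SVP to B3LYP-D3(BJ)/def2-TZVP the reaction energy of the 3,5-difluorophenyl member shifts by -6.1 kcal/mol, the one of the cyclobutyl member by -6.2 kcal/mol: the difference goes from +3.5 kcal/mol to +3.4 kcal/mol, a change of 0.1 kcal/mol.

For this class the count runs over 196 pairs, which draw on 106 reactions: signs aside, the median is 5.7 kcal/mol for a reaction energy's shift and 0.3 kcal/mol for a difference's change, and 0.6 kcal/mol bounds the change in eight pairs out of ten; ranking is possible at B3LYP-D3(BJ)/def2-SVP for 140 pairs: at B3LYP-D3(BJ)/def2-TZVP the ranking comes out the same in 133, opposite in none, too close to call in 7; that count includes this pair.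

Given a further pair from this class, carry the difference at B3LYP-D3(BJ)/def2-SVP over unchanged; eight times out of ten the difference at B3LYP-D3(BJ)/def2-TZVP lies within 0.6 kcal/mol of that; the ranking is kept in 133 of 140 ranked pairs; one reaction energy alone shifts by 5.7 kcal/mol in the median, at least double the 0.3 kcal/mol of a difference; agreement between the two settings is counted; the accuracy of either level is a separate matter.

The rule, applied to this pair, misses by 0.1 kcal/mol, within the 0.6 kcal/mol allowed; the 3,5-difluorophenyl member stays the lower member, at B3LYP-D3(BJ)/def2-SVP and at B3LYP-D3(BJ)/def2-TZVP.

How often such an estimate holds was counted on some computed cases of the class; for further cases it may hold less often.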